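In `Cl[C:3]#[N+:4][N-:1]c1ccccc1.CO[C:5]#[CH:6]>>CO[c:5]1[c:3](Cl)[n:4][n:1](-c2ccccc2)[cH:6]1`, the bonds to be made are C3-C5 and N1-C6. The step drawn here, read from left to right, is a 1,3-dipolar cycloaddition of a nitrile imine to an alkyne.

Does any bond have to break? None does. C3-N4 and C5-C6 are drawn as triple bonds on the left and stand as ring bonds on the right.

What are the two molecules? `Cl[C:3]#[N+:4][N-:1]c1ccccc1` is an open chain running from C3 through N4 to N1, with a formal positive charge on N4 and a formal negative charge on N1. `CO[C:5]#[CH:6]` is the alkyne, with C5 and C6 as its two triple-bonded carbons.

What sits at the four atoms that gain a bond? C3 carries a chlorine atom and N1 a phenyl group. C5 carries a methoxy group and C6 a hydrogen atom.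

What comes out? The product is `CO[c:5]1[c:3](Cl)[n:4][n:1](-c2ccccc2)[cH:6]1`, a five-membered ring that runs C3, N4, N1, C6, C5, and both formal charges are gone.

Every structure stays as optimised in the gas phase; a solvent model changes the energy alone; all barriers rest on electronic energies from B3LYP-D3(BJ)/def2-SVP; every barrier is taken from the separated molecules. This step has a barrier of 2.6 kcal/mol in the gas phase and one of 3.5 kcal/mol in a conductor-like polarizable continuum model of toluene: a change of +0.9 kcal/mol. With 341 steps of this class counted, the same change of medium shifts the barrier by +1.2 kcal/mol in the median, and by +0.8 kcal/mol to +1.7 kcal/mol in eight of ten; this step, itself counted, lies within that span. If a further step of this class is in question, the barrier in the conductor-like model of toluene is estimated as the one in the gas phase plus 1.2 kcal/mol, in most cases within 0.5 kcal/mol, the span's greatest distance from the median; the margin is as wide as the shift scatters in the class and says nothing of a model's accuracy. For the step at hand, 2.6 kcal/mol plus 1.2 kcal/mol gives 3.8 kcal/mol; in the conductor-like model of toluene the calculation finds 3.5 kcal/mol; the gap, 0.3 kcal/mol, lies inside the margin; with nothing added the gap would be 0.9 kcal/mol.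

How often such an estimate holds was counted on some computed cases of the class; for further cases it may hold less often.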